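As drawn in `CC(=O)[N-:8]/[N+:9](C)=[N:6]/C.C[CH:2]=[CH2:1]>>CC(=O)[N:8]1[N:9](C)[N:6](C)[CH2:1][C@H:2]1C`, an acetyl group sits on N8, a methyl group on the central nitrogen N9 and a further methyl group on N6, while C2 carries a methyl group and one hydrogen and C1 is a methylene end.

As drawn, from left to right, this step is a 1,3-dipolar cycloaddition of an azimine to an alkene.

The azimine is a chain of three nitrogens, N8, N9 and N6, with the formal negative charge on N8, the formal positive charge on N9 and a double bond between N9 and N6. The alkene is propene, with its double bond between C1 and C2. Two bonds form: N6-C1 forms, linking the nitrogen end that bears a methyl group to the methylene end, and N8-C2 forms, linking the nitrogen end that bears the acetyl group to the alkene carbon that bears the methyl group. In the same step, N6-N9 drops to a single bond and C1-C2 drops to a single bond. The product is a neutral five-membered ring of three nitrogens and two carbons, in which N8 bears C2, N6 bears C1, and C2 is a stereocentre with its configuration drawn.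

The two barriers told here count from the separated molecules; in this class two molecules meet at the saddle point; all at B3LYP-D3(BJ)/def2-SVP in the gas phase, the geometries and harmonic frequencies too. This step's numbers are for its exo transition state. No vibration is ever at rest; what all of them keep at absolute zero is the zero-point energy, and its change enters the barrier. With zero-point energy the barrier of this step reads 8.4 kcal/mol, in electronic energy 6.5 kcal/mol: they differ by the correction, +1.9 kcal/mol. Counted over 198 of the class's steps, the correction has a median of +1.6 kcal/mol; the middle four fifths reach from +1.2 kcal/mol to +2.0 kcal/mol; the step told here lies inside that range. For a further step of the class: its electronic barrier plus 1.6 kcal/mol, margin 0.4 kcal/mol: enough in at least four of five counted steps. 6.5 kcal/mol plus 1.6 kcal/mol makes 8.1 kcal/mol; computed: 8.4 kcal/mol; the gap, 0.3 kcal/mol, lies inside the margin.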